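Student: In this ring closure, which has come furthest at the transition state: the new carbon-carbon bond between the hydroxyl-bearing carbon and the central carbodiimide carbon, the old carbon-hydrogen bond, or the new nitrogen-hydrogen bond?

Tutor: Start from the drawing.

`N=[C:5]=[N:8][CH2:2]O>>[H]/N=[C:5]1/[NH:8][CH:2]1O`

The reactant is an open chain: a carbodiimide unit whose one nitrogen bears a hydrogen and whose other nitrogen bears a hydroxymethyl group. The product is a three-membered ring of two carbons and one nitrogen, with a hydroxyl group on one ring carbon and an imine nitrogen outside the ring on the other. C2-C5 forms, N8-H2 forms and C2-H2 breaks.

Reactant end of the path, transition state, product end: in that order, the Wiberg orders (IAO basis, at B3LYP-D3(BJ)/def2-SVP) of the bonds that change: C2-C5 0.01, 0.80, 0.93; N8-H2 0.00, 0.29, 0.89; C2-H2 0.93, 0.60, 0.01; N8-C5 1.94, 1.37, 1.09.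

C2-C5 joins the carbon that bears the hydroxyl group to the central carbon of the carbodiimide unit, and N8-H2 joins the nitrogen between these two carbons to the hydrogen that leaves the hydroxymethyl carbon. In answer to your question, among the bonds that form or break the one furthest along at the transition state is C2-C5, which forms, at 86% of its change in bond order; the one least far along is N8-H2, which forms, at 32%.

A synchronicity of 1 would mean that the bonds that form or break (C2-C5, N8-H2 and C2-H2) have all gone through the same share of their change in bond order at the transition state; it is 0.67, and the bonds that only change their order are not counted in it.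

Again reactant end, transition state, product end of the path: the named atoms' IAO charges, at B3LYP-D3(BJ)/def2-SVP, in e: C2 0.07, 0.01, 0.13; H2 0.12, 0.26, 0.26; N8 -0.32, -0.31, -0.39; C5 0.33, 0.26, 0.26.

H2 is the hydrogen drawn on the hydroxymethyl carbon in the reactant and on the ring nitrogen in the product. In the calculation, on the way to the transition state H2 has become more positive by 0.14 e: the largest such shift among the named atoms.

The reacting atoms C2, H2, N8 and C5 make up a ring of four atoms at the saddle point, and for the passage of the chain through it the calculation gives a barrier of 79.6 kcal/mol in electronic energy above the minimum at the reactant end of the path at ωB97M-V/def2-TZVP//B3LYP-D3(BJ)/def2-SVP in the gas phase.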